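Problem. Take the step `N=[C:3]1[O:8][CH2:1][CH2:7][O:5]1>>[CH3:1][CH:7]=[O:5].N=[C:3]=[O:8]`, in which a ring compound gives two products. How high is the barrier above the reactant, and which of C3-O5 and C1-H7 stands further along at the transition state? The answer is wanted in the following convention. Bond orders (Wiberg, IAO basis) and IAO charges are ours, at B3LYP-D3(BJ)/def2-SVP on the geometries of the data set of Grambow, Pattanaik and Green, as is any energy named at that level. The saddle point and the energies at B97-D3/def2-mSVP are that set's own: electronic energies in the gas phase, each side as the set optimised it, the molecules of a side together as one complex. The set checked that the motion of the imaginary mode fits the bonds that change, and it reports no path followed down from the saddle point.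

Which bonds change? The reactant `N=[C:3]1[O:8][CH2:1][CH2:7][O:5]1` is a five-membered ring. Reading the labels, C3-O5 breaks, O8-C1 breaks and C7-H7 breaks, while C1-H7 forms. The products are `[CH3:1][CH:7]=[O:5]` and `N=C=O`. H7 sits on C7 in the reactant and on the neighbouring C1 in the product.

What kind of transition state is this? The reacting atoms form a ring of six atoms.

What would one expect from the structures alone? The forecaster reasoned that a hydrogen shifting between neighbouring carbons should bridge them in a nearly triangular arrangement that would cost much energy. It reasoned that the cleavage of two carbon-oxygen single bonds would add to this cost, and that the new multiple bonds would repay it only in part at the transition state. The forecaster expected H7 to be bridged almost symmetrically, and it thought H7 should sit slightly closer to the carbon it leaves.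

How high is the climb? The calculation finds a barrier above the reactant that comes to 61.6 kcal/mol. On this height, the blind forecast of 65.0 kcal/mol for the barrier lies 3.4 kcal/mol over the calculated value. The balance of the step is a reaction energy of -15.6 kcal/mol. For the back reaction there is a reverse barrier above the products' complex that comes to 77.2 kcal/mol.

Where is H7 at the saddle point? The optimised structure has C1-H7 measuring 1.62 Å at the transition state and C7-H7 measuring 1.23 Å. The forecast of 1.40 Å for C1-H7 is 0.22 Å shorter than the calculated value. As for the bond to C7, the forecast of 1.28 Å for C7-H7 is 0.05 Å longer than the calculated value and counts as a hit.

How far have the two bonds of the question come? In shares of the change in bond order, C3-O5 stands at 67% of its change in bond order, and C1-H7 stands at 29% of its change in bond order. At the transition state, C1-H7 is less advanced than C3-O5.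

In short: a barrier of 61.6 kcal/mol above the reactant at B97-D3/def2-mSVP; C3-O5 further along than C1-H7 at the transition state.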